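The 3-furyl member: `F[C:1]F.C[C:4](C)=[CH:7]c1ccoc1>>C[C:4]1(C)[C:1](F)(F)[C@H:7]1c1ccoc1`. The cyclopropyl member: `F[C:1]F.C[C:4](C)=[CH:7]C1CC1>>C[C:4]1(C)[C:1](F)(F)[C@@H:7]1C1CC1`.

Taken from left to right as drawn, each of the two reactions is an addition of a singlet carbene to an alkene (cyclopropanation).

The 3-furyl member and the cyclopropyl member start from the same carbene, whose carbon C1 carries two fluorine atoms. In each, the alkene on the left-hand side has C4 bearing two methyl groups and double-bonded to C7, which bears one hydrogen atom and the group that differs. Each right-hand side is a single molecule built on a three-membered ring. The atoms of that ring are C1, C4 and C7. The bonds C1-C4 and C1-C7 are new on the right-hand side, and C4-C7 drops to a single bond; no bond between two atoms is gone. The group that differs is a 3-furyl group in one member and a cyclopropyl group in the other. The 3-furyl group is a five-membered ring of four carbon atoms and one oxygen atom, attached through a ring carbon separated from the oxygen by one other ring carbon. The cyclopropyl group is a three-membered ring of carbon atoms, attached through one of them. On both sides of each reaction the group stands directly on C7, an atom whose bonds change.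

One definition serves both members: right-hand side less left-hand side, taken between the separate, relaxed molecules of the two sides; lower means further towards the negative; at 1.0 kcal/mol or less apart, two reaction energies are too close to call; the structures of reactants and products were optimised once, in the gas phase, and both media use them; the level B3LYP-D3(BJ)/def2-SVP and electronic energy are common to the four reaction energies.

The 3-furyl member's reaction energy in the gas phase amounts to -54.0 kcal/mol, the cyclopropyl member's to -54.5 kcal/mol; the two differ by 0.5 kcal/mol: too close to call.

For the reaction energy in a conductor-like polarizable continuum model of acetonitrile the calculation returns -53.1 kcal/mol for the 3-furyl member and -54.2 kcal/mol for the cyclopropyl member; the difference comes to 1.1 kcal/mol, and the lower value belongs to the cyclopropyl member.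

Run the cyclopropyl member's reaction forwards and the 3-furyl member's backwards, on paper: the energy of that exchange is the cyclopropyl member's reaction energy less the 3-furyl member's.

From the gas phase to the conductor-like model of acetonitrile, +0.9 kcal/mol is the shift of the 3-furyl member's reaction energy and +0.3 kcal/mol that of the cyclopropyl member's; the difference between the two changes by 0.6 kcal/mol, from -0.5 kcal/mol to -1.1 kcal/mol.

The count for this class covers 106 pairs built from 78 reactions: 0.2 kcal/mol is the median size of a difference's change, 0.4 kcal/mol that of a reaction energy's shift; in eight pairs out of ten the change is 0.5 kcal/mol or less; a lower member can be named in the gas phase in 65 pairs: in the conductor-like model of acetonitrile the same member is lower in 64, the other in none, and the call is too close in 1; this pair is one of the pairs counted for the class.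

If a pair is a new one of this class, take the difference as it stands in the gas phase and use that value in the conductor-like model of acetonitrile: eight pairs out of ten stay within 0.5 kcal/mol; of the 65 ranked pairs the ranking survives in 64; a difference changes by 0.2 kcal/mol in the median, a reaction energy on its own shifts by 0.4 kcal/mol: at least twice as much; the 0.5 kcal/mol reflects how the differences scatter, not how accurate the continuum model is.

This pair's own difference changes by 0.6 kcal/mol between the two settings, outside the rule's 0.5 kcal/mol; in the gas phase no lower member can be named, while in the conductor-like model of acetonitrile the cyclopropyl member lies lower.

How often such an estimate holds was counted on some computed cases of the class; for further cases it may hold less often.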